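`CC(=O)c1cccc(-[n:1]2[n:8][n:2][c:4](C)[n:9]2)c1`

A: Start with the substituents on the five-membered ring. N1 carries a benzene ring, and that benzene ring also bears an acetyl group. C4 carries a methyl group.

B: And the other ring atoms?

A: N8 and N2 have no substituent, and they are bonded to each other. N9 has none either; it stands between N1 and C4.

B: Then N8 is the neighbour of N1, and N2 is the neighbour of C4. Write the step out.

A: `CC(=O)c1cccc(-[n:1]2[n:8][n:2][c:4](C)[n:9]2)c1>>CC(=O)c1cccc([N-:1][N+:9]#[C:4]C)c1.[N:8]#[N:2]`

B: As drawn, from left to right, this step is a loss of dinitrogen from a 2,5-disubstituted tetrazole to a nitrile imine.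

A: Read the two sides against each other. N1-N8 breaks and C4-N2 breaks, so N8 and N2 leave as one molecule of dinitrogen. N1, N9 and C4 stay joined as a chain, with the aryl group on one end and the methyl group on the other. The drawing of the products has a triple bond at C4-N9 and another at N8-N2.

B: Where does the geometry of this step come from?

A: The saddle point and the minima on both sides were optimised at B3LYP-D3(BJ)/def2-SVP. The levels M06-2X/6-311+G(d,p) and PBE0-D3(BJ)/def2-TZVP are single points on those geometries.

B: Then three questions are open. What does each of those two levels do to the barrier, and in which direction? How high is the barrier at each level? And what reaction energy does each level give?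

A: First the convention. The level is B3LYP-D3(BJ)/def2-SVP in the gas phase and the energies are given in electronic energy, unless something else is named; a barrier is counted from the minimum at the reactant end of the path.

B: Take the levels in the order you named them.

A: Going from B3LYP-D3(BJ)/def2-SVP to M06-2X/6-311+G(d,p)//B3LYP-D3(BJ)/def2-SVP, in electronic energy in the gas phase, raises the barrier, counted from the minimum at the reactant end of the path, by 5.7 kcal/mol.

B: And the other single-point level?

A: Going from B3LYP-D3(BJ)/def2-SVP to PBE0-D3(BJ)/def2-TZVP//B3LYP-D3(BJ)/def2-SVP, in electronic energy in the gas phase, raises the barrier, counted from the minimum at the reactant end of the path, by 6.1 kcal/mol.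

B: Now the barriers themselves.

A: With the saddle point and the minima on both sides kept as optimised at B3LYP-D3(BJ)/def2-SVP, the barrier in electronic energy above the minimum at the reactant end of the path in the gas phase comes to 38.1 kcal/mol at B3LYP-D3(BJ)/def2-SVP, 43.8 kcal/mol at M06-2X/6-311+G(d,p) and 44.2 kcal/mol at PBE0-D3(BJ)/def2-TZVP.

B: And the reaction energies, between the same two minima?

A: The calculation gives a reaction energy of 16.6 kcal/mol in electronic energy between the minima at the two ends of the path at B3LYP-D3(BJ)/def2-SVP in the gas phase. Next comes a reaction energy of 14.9 kcal/mol in electronic energy between the minima at the two ends of the path at M06-2X/6-311+G(d,p)//B3LYP-D3(BJ)/def2-SVP in the gas phase. Then there is a reaction energy of 22.9 kcal/mol in electronic energy between the minima at the two ends of the path at PBE0-D3(BJ)/def2-TZVP//B3LYP-D3(BJ)/def2-SVP in the gas phase.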